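The cyclopropyl member: `C[C:4](C)=[N+:6](C1CC1)[B-:2](F)(F)[CH2:3][CH:5]=[CH2:8]>>C[C:4](C)([CH2:8][CH:5]=[CH2:3])[N:6](C1CC1)[B:2](F)F`. The difluoromethyl member: `C[C:4](C)=[N+:6](C(F)F)[B-:2](F)(F)[CH2:3][CH:5]=[CH2:8]>>C[C:4](C)([CH2:8][CH:5]=[CH2:3])[N:6](C(F)F)[B:2](F)F`. Read from left to right, both reactions drawn here are of one class: each is a transfer of the allyl group from boron to the imine carbon within the adduct of an allylborane with an imine, over a ring of six, giving an aminoborane.

One group separates the two structures: N6 carries a three-membered cyclopropyl ring in the cyclopropyl member and a difluoromethyl group in the difluoromethyl member, and every other atom is drawn alike. In each reactant, N6 is the positively charged nitrogen of the imine, double-bonded to C4, which bears two methyl groups. N6 is also bonded to B2, the negatively charged boron, which bears two fluorines and the allyl chain C3, C5, C8. In both reactions C8-C4 forms and C3-B2 breaks. In the same step N6-C4 drops to a single bond, C8-C5 drops to a single bond and C5-C3 rises to a double bond. The varied group stands directly on N6, the ring atom between B2 and C4; N6 is next to both C4 and B2, the atoms at which a bond forms and a bond breaks. In each product, neutral N6 is bonded to the varied group, to B2, which bears two fluorines, and to C4, which carries two methyl groups and the chain through C8, ending in the C5-C3 double bond.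

Gaps of 1.0 kcal/mol or less are left uncalled; for either member a barrier is the height above the reactant at its lowest located minimum; the geometries come from B3LYP-D3(BJ)/def2-SVP for both kinds of energy, the harmonic frequencies from the same level; the numbers compared are barriers at B3LYP-D3(BJ)/def2-SVP in the gas phase; the zero-point-corrected energy is the electronic energy plus the zero-point energy of the harmonic vibrations. Each member's transition state is a boat; the chair paths are not compared here. The cyclopropyl member's barrier stands at 16.9 kcal/mol and the difluoromethyl member's at 13.5 kcal/mol in electronic energy; the gap is 3.4 kcal/mol, and the lower barrier is the difluoromethyl member's. In the zero-point-corrected energy, the cyclopropyl member has a barrier of 17.3 kcal/mol and the difluoromethyl member one of 14.3 kcal/mol: the two lie 3.0 kcal/mol apart, and the difluoromethyl member has the lower barrier. The barriers move by +0.4 kcal/mol for the cyclopropyl member and by +0.8 kcal/mol for the difluoromethyl member between electronic energy and the zero-point-corrected energy; the gap between the two, counted as the difluoromethyl member's barrier less the cyclopropyl member's, changes from -3.4 kcal/mol to -3.0 kcal/mol, by 0.4 kcal/mol. With 101 pairs of 97 reactions of this class counted, the median size of a barrier's move is 0.3 kcal/mol, that of a gap's move 0.1 kcal/mol; 0.2 kcal/mol or less is the move of eight gaps in ten; among the 71 pairs with a called gap in electronic energy the order is the same in the zero-point-corrected energy for 69, the other way round for none and too close to call for 2; the count takes in this pair too. Turning to a further pair of the class, the gap in electronic energy carries over to the zero-point-corrected energy as it is, within 0.2 kcal/mol in eight cases of ten; the barriers themselves move at least twice as far: 0.3 kcal/mol in the median against 0.1 kcal/mol; none of these numbers says how accurate the harmonic treatment is. For this pair the gap's move is 0.4 kcal/mol: beyond the 0.2 kcal/mol that covers eight cases of ten; the pair's order holds: the difluoromethyl member has the lower barrier in electronic energy and in the zero-point-corrected energy.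

How often such an estimate holds was counted on some computed cases of the class; for further cases it may hold less often.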